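Let us put the first pair on the board: `CC(C)[C:3](C)=[C:1]=O.CC(C)[CH:4]=[O:9]>>CC(C)[C@@:3]1(C)[C:1](=O)[O:9][C@@H:4]1C(C)C`. On the left stands the ketene `C[C:3](=[C:1]=O)C(C)C`, whose C3 carries a methyl and an isopropyl group and is double-bonded to C1, and C1 carries the ketene oxygen. Its partner is the aldehyde `CC(C)[CH:4]=[O:9]`, with an isopropyl group on the carbonyl carbon C4 and with O9 as the carbonyl oxygen. The second member keeps the same ketene and takes the aldehyde `[O:9]=[CH:4]C(F)(F)F`, with a trifluoromethyl group on C4. In both, C3-C4 forms and C1-O9 forms, while C3-C1 drops to a single bond and C4-O9 drops to a single bond. Each product as drawn holds a four-membered ring. The one change sits on C4, an atom that gains a bond.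

From the structures alone, the forecaster judged that the decisive difference would be electronic. The forecaster pictured O9 attacking C1 while C4 would take up electron density from C3. A trifluoromethyl group on C4 should pull electron density away from the carbonyl and should make C4 much more electrophilic. The forecaster expected the formation of C3-C4 to become far easier as a result. The forecaster argued that the same group would also stabilise negative charge developing on O9. The isopropyl group would donate weakly toward C4 and would leave it less electrophilic. The forecaster thought the reduced basicity of the fluorinated oxygen would work a little against this, but it judged that the effect at C4 would outweigh that. The forecaster concluded that the trifluoromethyl member would have the lower barrier by a clear gap.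

What follows is electronic energy at ωB97M-V/def2-TZVP on geometries from B3LYP-D3(BJ)/def2-SVP in the gas phase wherever nothing else is named, with each barrier counted from the separated molecules. On the ordering of the two barriers, the blind forecast that the trifluoromethyl member would have the lower barrier holds: the barrier in electronic energy above the separated molecules at ωB97M-V/def2-TZVP//B3LYP-D3(BJ)/def2-SVP in the gas phase for the isopropyl member, 24.7 kcal/mol, is higher than that for the trifluoromethyl member, 18.5 kcal/mol. The blind forecast of 6.0 kcal/mol for the gap by which the trifluoromethyl member would lie below the other, both barriers taken in electronic energy above the separated molecules at ωB97M-V/def2-TZVP//B3LYP-D3(BJ)/def2-SVP in the gas phase, came out 0.2 kcal/mol too small, which counts as a hit. In the calculation, the barrier in electronic energy above the separated molecules at ωB97M-V/def2-TZVP//B3LYP-D3(BJ)/def2-SVP in the gas phase of the trifluoromethyl member lies 6.2 kcal/mol below that of the isopropyl member. Beside these stands a second pair of barriers: the barrier in electronic energy above the separated molecules at B3LYP-D3(BJ)/def2-SVP in the gas phase for the isopropyl member, 21.4 kcal/mol, is higher than that for the trifluoromethyl member, 16.3 kcal/mol.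

Now we look at each transition state in turn. Bond orders are Wiberg bond orders in the IAO basis, at B3LYP-D3(BJ)/def2-SVP. The group stands on C4. Then we ask about C3-C4. The share of its change in bond order that C3-C4 has made at the transition state of the trifluoromethyl member, 51%, is larger than that at the transition state of the isopropyl member, 32%. Now C1-O9: the share of its change in bond order that C1-O9 has made at the transition state of the isopropyl member, 37%, is larger than that at the transition state of the trifluoromethyl member, 20%. For the trifluoromethyl member on its own, at the transition state of the trifluoromethyl member, C3-C4 is further along than C1-O9. We take the two forming bonds as one pair: the mean share of their change in bond order that the two forming bonds have made at the transition state of the isopropyl member, 34%, and that at the transition state of the trifluoromethyl member, 35%, are about the same. The transition state is early in both members.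

How evenly do the two forming bonds change? The synchronicity at the transition state of the isopropyl member, 0.93, is larger than that at the transition state of the trifluoromethyl member, 0.56. Where does the step end? The reaction energy in electronic energy between the separate, relaxed molecules of the two sides at ωB97M-V/def2-TZVP//B3LYP-D3(BJ)/def2-SVP in the gas phase for the isopropyl member, -36.5 kcal/mol, is higher than that for the trifluoromethyl member, -42.2 kcal/mol. Does the share of C3-C4 go along with the barrier here? In this pair the lower barrier in electronic energy above the separated molecules at ωB97M-V/def2-TZVP//B3LYP-D3(BJ)/def2-SVP in the gas phase goes with the larger share of its change in bond order that C3-C4 has made at the transition state.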